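What strikes you at once in `C#[C:2][C:9](=O)O.C=[CH:5]C>>C=[C:5](C)[C:9](=O)O.C#[CH:2]`? The forecaster thought of an exchange on carbon, with four atoms passing their bonds around in one motion.

Read the drawing with me before we go on. Partner A is `C=[CH:5]C`, which bears C5 and H5, and partner B is `C#[C:2][C:9](=O)O`, which bears C2 and C9. C5 is the middle carbon of the alkene, and it holds a methyl group and H5. C2 is the alkyne carbon that holds the carboxyl carbon C9. On the product side C9 sits on C5, and the former H5 sits on C2. So two bonds form, C5-C9 and H5-C2, and two break, C5-H5 and C9-C2. The reacting atoms make a ring of four atoms at the transition state.

What would such a ring cost? The forecaster reasoned that the four-centre array would have the wrong phase relation for a smooth closed-shell crossing. It reasoned that two strong bonds would be stretched before the new bonds had gained strength. The forecaster thought that neither the triple bond on C2 nor the carboxyl group on C9 would give real help to the square geometry. It expected a costly climb above the complex of the two partners.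

How would the two ends of the path compare? The forecaster judged that the exchange would be roughly balanced. It reasoned that the new alkyne carbon-hydrogen bond would be stronger than the lost vinylic one. It thought that the new carbon-carbon bond would be somewhat weaker than the lost one. The transition state should then sit near the middle of the path.

And the hydrogen? The forecaster expected H5 to be shared nearly equally between C5 and C2. It assumed that both partial bonds would be stretched beyond their normal lengths. It expected C5-H5 to be the longer of the two, since the product bond should be slightly stronger.

Now turn to the calculation. The optimised saddle point has a single imaginary frequency of 1515i cm-1. What moves in that mode? Of the stretching of the four forming and breaking bonds in the imaginary mode, H5-C2 makes up 52%, and of the stretching of the four forming and breaking bonds in the imaginary mode, C5-H5 makes up 44%. For the carbon frame, of the stretching of the four forming and breaking bonds in the imaginary mode, C5-C9 makes up 2%, and of the stretching of the four forming and breaking bonds in the imaginary mode, C9-C2 makes up 2%.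

Look next at the two bonds of the hydrogen. For the forming bond you have H5-C2 at 1.07 Å at the product end of the path and H5-C2 at 1.51 Å at the transition state. The forecast of 1.40 Å for H5-C2 is 0.11 Å shorter than the calculated value. For the breaking bond you have C5-H5 at 1.10 Å at the reactant end of the path and C5-H5 at 1.28 Å at the transition state. The forecast of 1.45 Å for C5-H5 is 0.17 Å longer than the calculated value. The guess that C5-H5 would be the longer partial bond does not hold.

What about the carbon frame, where C9 trades C2 for C5? For the bond that C9 leaves, you have C9-C2 at 1.46 Å at the reactant end of the path and C9-C2 at 1.83 Å at the transition state. For the bond that C9 enters, you have C5-C9 at 1.73 Å and C5-C9 at 1.49 Å at the product end of the path.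

Lengths are one measure, and bond orders are another. Bond orders are Wiberg bond orders in the IAO basis and charges are IAO charges, at B3LYP-D3(BJ)/def2-SVP. How far has each bond come? H5-C2 stands at 25% of its change in bond order at the transition state, and C5-H5 stands at 55% of its change in bond order. C5-C9 stands at 61% of its change in bond order, and C9-C2 stands at 47% of its change in bond order. On average the four forming and breaking bonds stand at 47% of their change in bond order. The blind forecast that the transition state would be central holds: the transition state is central.

Where does the charge sit? For H5 the optimised structures have 0.13 e on H5 at the reactant end of the path and 0.29 e on H5 at the transition state. For C2, the carbon receiving H5, you read -0.09 e on C2 at the reactant end of the path and -0.26 e on C2 at the transition state.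

Now the energies. The level is M06-2X/def2-TZVP//B3LYP-D3(BJ)/def2-SVP in the gas phase and the energies are given in electronic energy, unless something else is named; a barrier is counted from the complex of the two partners. Where do the two ends of the path stand? Here the calculation has a reaction energy in electronic energy between the minima at the two ends of the path at M06-2X/def2-TZVP//B3LYP-D3(BJ)/def2-SVP in the gas phase that comes to -9.8 kcal/mol. At this level the exchange runs further downhill than the rough balance that the forecaster expected.

What do the frontier orbitals look like? Partner A offers the HOMO of partner A at -7.0 eV at B3LYP-D3(BJ)/def2-SVP and the LUMO of partner A at 0.4 eV at B3LYP-D3(BJ)/def2-SVP. Partner B offers the HOMO of partner B at -8.0 eV at B3LYP-D3(BJ)/def2-SVP and the LUMO of partner B at -1.6 eV at B3LYP-D3(BJ)/def2-SVP. Which pair stands nearer? The gap from the HOMO of partner B to the LUMO of partner A at B3LYP-D3(BJ)/def2-SVP, 8.5 eV, is larger than the gap from the HOMO of partner A to the LUMO of partner B at B3LYP-D3(BJ)/def2-SVP, 5.4 eV.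

What does it cost to bend the partners into shape? The electronic distortion energy of partner A at B3LYP-D3(BJ)/def2-SVP in the gas phase, 27.5 kcal/mol, is smaller than that of partner B, 63.9 kcal/mol. Against that stands an electronic interaction energy of -1.6 kcal/mol between the two distorted partners at the transition state at B3LYP-D3(BJ)/def2-SVP in the gas phase. The 27.5 kcal/mol of electronic energy to distort partner A, the 63.9 kcal/mol of electronic energy to distort partner B and the electronic interaction energy of -1.6 kcal/mol between them add up to the barrier of 89.8 kcal/mol in electronic energy above the separated molecules at B3LYP-D3(BJ)/def2-SVP in the gas phase.

So how high is the climb from the complex? The answer is a barrier of 94.0 kcal/mol in electronic energy above the complex of the two partners at M06-2X/def2-TZVP//B3LYP-D3(BJ)/def2-SVP in the gas phase. The blind forecast of 86.0 kcal/mol for the barrier in electronic energy above the complex of the two partners at M06-2X/def2-TZVP//B3LYP-D3(BJ)/def2-SVP in the gas phase lies 8.0 kcal/mol under the calculated value.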